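`COC(OC)/[C:2](C)=[S+:7]/[O-:8].C[C:1]#[C:6]Br`

The ring of atoms in which the bonds change has five members at the saddle point, C2, S7, O8, C6 and C1, three of them from one molecule and two from the other: `COC(OC)/[C:2](C)=[S+:7]/[O-:8].C[C:1]#[C:6]Br>>COC(OC)[C@:2]1(C)[S:7][O:8][C:6](Br)=[C:1]1C`. The step drawn here, read from left to right, is a 1,3-dipolar cycloaddition of a sulfine (a thiocarbonyl oxide) to an alkyne.

I read the left side atom by atom. One molecule is the sulfine. Its carbon, C2, is double-bonded to the sulfur S7, and S7 carries the oxygen O8. S7 is drawn with a positive charge and O8 with a negative one. The chain C2, S7, O8 is the three-atom piece of the ring, with carbon at one end and oxygen at the other.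

C2 bears two groups besides sulfur. One is a methyl group. The other is an acetal carbon, a carbon with one hydrogen and two methoxy groups, so two oxygens stand on the atom right next to C2. None of the bonds of that acetal changes in the drawing.

The other molecule is a small alkyne with two different ends. C1 bears a methyl group and C6 bears a bromine, and the triple bond C1-C6 joins them. So each end of the alkyne carries one substituent, and the bromine stands directly on a reacting atom.

Now the right side. The new bond C2-C1 forms, joining the two carbons that each carry a methyl group. The new bond O8-C6 forms, putting the sulfine oxygen on the carbon that bears bromine. Those are the two bonds that form, and nothing comes apart in the drawing. C2-S7 drops to a single bond. C1-C6 is drawn as a double bond in the product. S7 and O8 are joined by a single line on both sides of the arrow, and their formal charges are gone in the product.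

Follow the connections round: C2 is joined to S7, S7 to O8, O8 to C6, C6 to C1, and C1 back to C2, so a ring closes. The bromine stays on C6, now a carbon of the ring's double bond, with oxygen on the same atom. C2 ends up with four single bonds, to methyl, the acetal carbon, S7 and C1, and it is drawn as a stereocentre.

Counted from the complex of the two partners, the energies are electronic, at B3LYP-D3(BJ)/def2-SVP in the gas phase; how far a bond has come is measured by the share made of its change in Wiberg bond order from end to end of the path. 23.5 kcal/mol up to the saddle point, -54.4 kcal/mol from end to end of the path. The saddle point in numbers: C2-C1 2.28 Å (bond order 0.31) and O8-C6 2.15 Å (bond order 0.29). 29%: so far, on the mean, the two forming bonds have come at the saddle point; over 405 steps of the class, computed alike, the median is 30%, and the middle eight tenths run from 28% to 31%: this step lies at the lower edge of that span, within a point of its end. Cut in two at their median reaction energy, -57.5 kcal/mol, these steps stand so: the more downhill half has its saddle points at a median of 29%, the other half at 30%: within a point of each other: in this class the two halves do not part; this step is of the less downhill half. Beside two other classes computed alike, from the most downhill on, each with its median reaction energy and the median of how far the bonds have come at its saddle points: this step's class, 405 steps: -57.5 kcal/mol, 30%; a transfer of two hydrogens from formic acid to an imine, drawn as one step, 37 steps: -17.3 kcal/mol, 50%; a loss of carbon dioxide from a 1,3,4-oxathiazol-2-one to a nitrile sulfide, 44 steps: +8.6 kcal/mol, 62%. On a next step of this step's class allow for 2 points to either side of the class's median: eight of ten or more of its steps lie within that. Oxidised sulfur needs a larger basis than def2-SVP. On the same geometries the more reliable ωB97M-V/def2-TZVP gives this step a barrier of 31.2 kcal/mol and a reaction energy of -47.0 kcal/mol. At ωB97M-V/def2-TZVP the median reaction energy for this step's class would be about -50 kcal/mol in place of -57.5 kcal/mol. At ωB97M-V/def2-TZVP the median reaction energy for the loss of carbon dioxide from a 1,3,4-oxathiazol-2-one to a nitrile sulfide would be about +18 kcal/mol in place of +8.6 kcal/mol.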